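`O=c1o[cH:4][c:3](-c2ccccc2)[cH:8][cH:9]1.CS[C:1]#[CH:7]`

Two bonds have to be made, C9-C7 and C4-C1, in `O=c1o[cH:4][c:3](-c2ccccc2)[cH:8][cH:9]1.CS[C:1]#[CH:7]>>CS[C:1]1=[CH:7][C@@H:9]2C(=O)O[C@H:4]1[C:3](c1ccccc1)=[CH:8]2`. As drawn, from left to right, this step is a Diels-Alder reaction of a 2-pyrone with an alkyne. The pyrone `O=c1[cH:9][cH:8][c:3](-c2ccccc2)[cH:4]o1` is a six-membered ring of five carbons and one oxygen: the carbonyl carbon, the ring oxygen, then C4, C3, C8 and C9, and C9 closes the ring onto the carbonyl carbon. Written with localised bonds, the ring holds the double bonds C3-C4 and C9-C8, with the single bond C8-C3 between them, and the diene ends at C4 and C9. C4 carries a hydrogen and is bonded to the ring oxygen. C9 carries a hydrogen and is bonded to the carbonyl carbon. C3 carries the phenyl group and stands next to C4, while C8 carries a hydrogen and stands next to C9. The alkyne `[CH:7]#[C:1]SC` has a hydrogen on C7 and a methylthio group, attached through sulfur, on C1. The labels pair the ends: C9, beside the carbonyl carbon, bonds to the hydrogen-bearing C7, and C4, beside the ring oxygen, bonds to the sulfur-bearing C1. No bond breaks in this step: the ring oxygen stays joined to C4 and to the carbonyl carbon, the phenyl group stays on C3, and the methylthio group stays on C1. The remaining changes are changes of bond type. C3-C4 drops to a single bond, C9-C8 drops to a single bond, C8-C3 rises to a double bond, and C7-C1 goes from triple to double as drawn. The product `CS[C:1]1=[CH:7][C@H:9]2[CH:8]=[C:3](c3ccccc3)[C@@H:4]1OC2=O` is a bicyclic lactone with C4 and C9 as its bridgeheads. Three bridges of two atoms each link them: C1 and C7, joined by a double bond; C3 and C8, joined by a double bond; and the ring oxygen with the carbonyl carbon. C4 now bears its hydrogen, the ring oxygen, C1 and C3, and C9 bears its hydrogen, the carbonyl carbon, C7 and C8. The methylthio group and the phenyl group thus stand on the two alkene carbons bonded to C4, and the alkene carbons bonded to C9 each carry a hydrogen. Counted from the complex of the two partners, the energies are electronic, at B3LYP-D3(BJ)/def2-SVP in the gas phase; how far a bond has come is measured by the share made of its change in Wiberg bond order from end to end of the path. 23.8 kcal/mol up to the saddle point, -33.2 kcal/mol from end to end of the path. At the saddle point C9-C7 measures 2.24 Å (bond order 0.32) and C4-C1 measures 2.25 Å (bond order 0.31). 32%: so far, on the mean, the two forming bonds have come at the saddle point; over 375 steps of the class, computed alike, the median is 33%, and the middle eight tenths run from 31% to 34%: this step lies at the lower edge of that span, within a point of its end. Of these steps the half with a reaction energy of -32.2 kcal/mol or under has its saddle points at a median of 32%, the other half at 34%: in this class the bonds have come less far at the saddle points of the more downhill steps; this step is of the more downhill half. Beside two other classes computed alike, from the most downhill on, each with its median reaction energy and the median of how far the bonds have come at its saddle points: a diimide reduction of an alkene, 231 steps: -71.4 kcal/mol, 21%; this step's class, 375 steps: -32.2 kcal/mol, 33%; a loss of carbon dioxide from a 1,3,4-oxathiazol-2-one to a nitrile sulfide, 237 steps: +8.3 kcal/mol, 62%. Within 2 points of the median of this step's class: there lie eight of ten or more of its steps, and so much a next step of the class has to allow for; less far the more downhill that next step is.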